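`COc1cnc(Nc2cc[c:1]([C:3]([N:4]3[CH2:5]CC(N4CCCC4)C[CH2:6]3)=[O:7])[cH:2]c2)nc1-c1cc2ccccc2s1`

We begin at the bond C3-N4, which joins the carbonyl carbon C3 to the ring nitrogen N4 of a piperidine, while C1 of a benzene ring sits on the other side of the carbonyl. `COc1cnc(Nc2cc[c:1]([C:3]([N:4]3[CH2:5]CC(N4CCCC4)C[CH2:6]3)=[O:7])[cH:2]c2)nc1-c1cc2ccccc2s1`

What happens here is a rotation about the carbon-nitrogen bond of a tertiary amide. Before the turn C5 stands on the side of O7, and after the turn C6 does. OrbMol v2, a neural network potential, gave the numbers. We commit our forecast to the whiteboard before we read any of the output.

Turning this bond pulls the electrons of the nitrogen away from the carbonyl, and we take that as the main cost. We start from a simple dialkyl amide in the gas phase and then look for whatever trims that price here. The aryl ring on C3 competes with nitrogen for the carbonyl, and the para anilino nitrogen pushes electron density through that ring, which loosens the hold of N4 on C3 further. Contact with C5 and C6 holds the ring out of the amide plane at the start, while at the saddle the piperidine stands square to that plane, letting the ring swing toward the carbonyl and share its electrons better. We set our barrier well below the simple amide's, and we let the distant pyrrolidine and pyrimidine count for almost nothing. With the two ring methylene groups trading places across the local mirror of the piperidine, we call the two ends level apart from conformational noise. At the saddle N4 puckers and lets go of the carbonyl, and we stretch C3-N4 well past its starting length.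

Now we read the calculation. Gas-phase electronic energy is meant, and barriers count from the starting form. The calculation gives a 12.4 kcal/mol barrier. Only one starting conformer was followed. For the barrier the guess was 14.0 kcal/mol, 1.6 kcal/mol too high. 0.3 kcal/mol parts the two ends, which count as level. The forecast of 0.0 kcal/mol for end minus start was 0.3 kcal/mol too high. The drawing makes C5 and C6 equivalent: the two ends differ only in how the rest is folded. Only one of the two ways over the top was computed.

We turn from energies to geometry. C3-N4 reads 1.44 Å at the saddle point, against 1.37 Å before the turn and 1.37 Å after the turn. The guess for the axis at the saddle point, 1.45 Å, lay 0.01 Å too long. Next we sum the angles at the ring nitrogen. The total of the bond angles around N4 moves from 352° through about 335° at the saddle point to 352°. Then we follow both ring carbons through the turn. The torsion angle O7-C3-N4-C6 goes from about 150° before the turn to 64° at the saddle point and to about 0° after the turn. The torsion O7-C3-N4-C5 is about 0° before the turn, -63° at the saddle point and about -150° after the turn. At the saddle point C5 and C6 straddle the carbonyl plane and lean toward O7. Finally we look across the carbonyl toward the benzene ring. The twist about C1-C3 (zero when flat) is about 45° before the turn, about 0° at the saddle point and about 45° after the turn. The group joined through C1-C3 turns as well. C3-C1 is 1.50 Å before the turn, 1.48 Å at the saddle point and 1.50 Å after the turn. The potential was fitted to ωB97M-V/def2-TZVPD.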